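Which bonds change in the step `C[Si](C)(C)C/C=[C:5]1/[CH2:9][C:6](=O)[O:7]1>>C[Si](C)(C)CC=[C:5]=[CH2:9].O=[C:6]=[O:7]`, and what barrier does it have? As drawn, from left to right, this step is a loss of carbon dioxide from a 4-alkylidene beta-lactone to an allene. C5 is a ring carbon that bears no hydrogen; outside the ring it is double-bonded to a methine carbon, and that carbon carries the trimethylsilylmethyl group. The ring neighbours of C5 are the methylene carbon C9 and the oxygen O7. C6 is the carbonyl carbon: it holds its exocyclic oxygen by a double bond, and its ring neighbours are C9 and O7. These four atoms, C5, C9, C6 and O7, make up a four-membered ring. Two of the four ring bonds break, C9-C6 and O7-C5. Of the remaining two, C9-C5 rises to a double bond and C6-O7 rises to a double bond. The products are two molecules. One is the allene `[CH2:9]=[C:5]=CC[Si](C)(C)C`, where C5 is the central carbon with a double bond to each carbon neighbour and C9 is the terminal carbon, bonded to C5 alone among the carbons. The other is carbon dioxide `O=[C:6]=[O:7]`, where C6 bears two double bonds to oxygen and O7 is one of those oxygens. The two barriers told here count from the reactant at its lowest located minimum; in this class one molecule passes through the saddle point; all at B3LYP-D3(BJ)/def2-SVP, geometries and harmonic frequencies too, as an ideal gas at 298.15 K and 1 atm. A free energy of activation holds more than the electronic barrier: the changes in zero-point energy and thermal enthalpy, and the entropy change times minus the temperature. This step's barrier is 43.4 kcal/mol in electronic energy and 40.3 kcal/mol in free energy: a correction of -3.1 kcal/mol. By itself the entropy term is -0.6 kcal/mol: on one molecule's way to the saddle point, translation and nearly all rotation stay as they were. Counted over 60 of the class's steps, the correction has a median of -3.9 kcal/mol; the middle four fifths reach from -4.5 kcal/mol to -3.1 kcal/mol; the step told here lies at the upper end of that range. To estimate a further step of this class, take 3.9 kcal/mol off its electronic barrier and expect to be within 0.8 kcal/mol, as for at least four in five counted steps. For this step the median correction gives 39.5 kcal/mol, the computed barrier 40.3 kcal/mol: a gap of 0.8 kcal/mol, inside the margin.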